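A: The step as drawn is `C#[C:5][C:8](=O)[NH:4][C:6](C)=O>>C#[C:5][C:6](C)=O.O=[C:8]=[NH:4]`. The forecaster thought of a four-center shuffle in which C5 would migrate from C8 to C6.

B: What does the drawing itself fix?

A: C5, the inner alkyne carbon, is bonded to C8, and N4 links C8 to C6. C8 and C6 are both carbonyl carbons. C6-C5 forms, while C8-C5 and N4-C6 break. N4-C8 rises to a double bond. The reacting atoms C5, C8, N4 and C6 make a ring of four atoms at the transition state.

B: How high did that make the climb for someone with only the structures?

A: The forecaster reasoned that two strong bonds would have to stretch while only one new bond was forming. It expected the gain from the products to arrive only late.

B: Was there anything to soften that?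

A: It thought the alkynyl group would bridge both carbonyl carbons at low cost, and it reasoned that C6 would be a willing acceptor. The forecaster still expected a demanding barrier, with no shortcut offered by the structure.

B: And the lengths of the breaking bonds?

A: The forecaster expected C8-C5 to be stretched well beyond a normal single bond. It argued that N4-C6 would stretch less because partial double-bond character should resist it.

B: What overall look did it settle on?

A: The forecaster judged that the transition state would sit roughly midway between reactant and product.

B: How high is the climb in the calculation?

A: Barriers are counted from the minimum at the reactant end of the path; unless something else is named they are given in electronic energy, in the gas phase, at ωB97M-V/def2-TZVP//B3LYP-D3(BJ)/def2-SVP. The climb comes out as a barrier in electronic energy above the minimum at the reactant end of the path at ωB97M-V/def2-TZVP//B3LYP-D3(BJ)/def2-SVP in the gas phase that comes to 71.6 kcal/mol. The blind forecast of 58.0 kcal/mol for the barrier in electronic energy above the minimum at the reactant end of the path at ωB97M-V/def2-TZVP//B3LYP-D3(BJ)/def2-SVP in the gas phase lies 13.6 kcal/mol under the calculated value.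

B: And the two ends of the path?

A: The step closes with a reaction energy of 10.8 kcal/mol in electronic energy between the minima at the two ends of the path at ωB97M-V/def2-TZVP//B3LYP-D3(BJ)/def2-SVP in the gas phase.

B: Now the geometry, starting with C8-C5.

A: The reactant end carries a C8-C5 distance of 1.46 Å at the reactant end of the path, and the optimised saddle structure has a C8-C5 distance of 1.76 Å at the transition state. The forecast of 2.05 Å for C8-C5 is 0.29 Å longer than the calculated value.

B: And N4-C6?

A: The path takes it from an N4-C6 distance of 1.41 Å at the reactant end of the path to an N4-C6 distance of 2.04 Å at the transition state. The forecast of 1.75 Å for N4-C6 is 0.29 Å shorter than the calculated value.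

B: What about the new bond, C6-C5?

A: The transition state has a C6-C5 distance of 1.70 Å, and the path ends with a C6-C5 distance of 1.46 Å at the product end of the path. C8-C5 at the transition state, 1.76 Å, is longer than C6-C5, 1.70 Å.

B: How far has each bond come at that point?

A: The charges are IAO charges and the bond orders are of Wiberg's kind, in the IAO basis, at B3LYP-D3(BJ)/def2-SVP. The structure shows a C6-C5 bond order of 0.63 at the transition state, a C8-C5 bond order of 0.56 and an N4-C6 bond order of 0.30. Beside them stands an N4-C8 bond order of 1.53. The bond order of N4-C6 at the transition state, 0.30, is smaller than that of C8-C5, 0.56.

B: And as progress along the way?

A: C6-C5 has covered 60% of the way to its product bond order at the transition state. C8-C5 has covered 46% of the way to its product bond order, and N4-C6 has covered 72% of the way to its product bond order. Comparing the two breaking bonds, at the transition state, N4-C6 is further along than C8-C5.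

B: What does the charge on N4 do?

A: The reactant end has -0.32 e on N4 at the reactant end of the path, and the transition state has -0.53 e on N4 at the transition state.

B: So what kind of transition state is this?

A: The three forming and breaking bonds have made 59% of their change in bond order on average. The path runs in one stage, with a synchronicity of 0.88 at the transition state. The blind forecast that the transition state would be central holds: this is a central transition state.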